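Which bonds have to be made and broken in `CC(=O)O/[CH:3]=[CH:1]/[C:2](C)=[CH2:6].N#C[C:4]#[CH:7]>>CC(=O)O[C@H:3]1[CH:1]=[C:2](C)[CH2:6][C:4](C#N)=[CH:7]1`? The step drawn here, read from left to right, is a Diels-Alder reaction with an alkyne as the dienophile. On the left you have two molecules. The first, `[CH2:6]=[C:2](C)/[CH:1]=[CH:3]/OC(C)=O`, is a diene: along the chain C3, C1, C2, C6 the drawn bonds run double, single, double. The second, `[CH:7]#[C:4]C#N`, is an alkyne, with its triple bond between C4 and C7. On the right stands one molecule, `CC(=O)O[C@H]1C=C(C)CC(C#N)=C1`, which contains a ring of six carbon atoms.

What is new on the product side? C6-C4 forms, and C3-C7 forms, each as a single bond. Is any pair of atoms parted? In the drawing, none is, so look at the drawn bond orders next. C1-C3 drops to a single bond, C6-C2 drops to a single bond, C2-C1 rises to a double bond, and C4-C7 drops from a triple to a double bond.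

What do you find at the atoms that take the new bonds? C6 is a methylene end, and its partner C4 bears the cyano group. C3 bears one hydrogen and the ester group, attached through the ester's oxygen, and its partner C7 bears one hydrogen. At the inner diene carbons, C2 has a methyl group and C1 has one hydrogen. On the product side, C3 is a stereocentre, drawn with one configuration.

Both reaction energies are differences between the separate, relaxed molecules of the two sides, product side less reactant side; in this class two molecules become one; energies, geometries and harmonic frequencies alike come from B3LYP-D3(BJ)/def2-SVP, gas phase. The electronic reaction energy of this step, -66.0 kcal/mol, becomes -61.3 kcal/mol with zero-point energy: the correction amounts to +4.7 kcal/mol. The correction is a change in zero-point energy, the energy that every vibration keeps even at absolute zero: where two molecules join, part of their translation and rotation turns into new vibrations, which add to the product side's zero-point energy. Whatever the class, over 22,029 computed steps in which two molecules become one, the largest with 28 non-hydrogen atoms, the corrections centre on a median of +4.5 kcal/mol, with four in five between +3.4 kcal/mol and +5.6 kcal/mol; for a similar step of a class not counted here: add 4.5 kcal/mol to its electronic reaction energy; margin 1.1 kcal/mol. That margin comes from the classes counted, most of them cycloadditions, and holds less often outside them. Narrowed to this class (121 counted steps) the median correction is +4.5 kcal/mol and four in five fall between +3.7 kcal/mol and +5.2 kcal/mol; this step's own correction lies inside that range. For a further step of the class: add 4.5 kcal/mol to its electronic reaction energy to obtain the one with zero-point energy; margin 0.8 kcal/mol, that range's farthest reach from its median; a margin here is on the correction alone, not on the reaction energy's own accuracy. On this step, by the count of molecules alone, -66.0 kcal/mol plus 4.5 kcal/mol gives -61.5 kcal/mol, 0.2 kcal/mol from the computed -61.3 kcal/mol: inside the count's margin of 1.1 kcal/mol. By the class's median, -66.0 kcal/mol plus 4.5 kcal/mol, the estimate for this step is -61.5 kcal/mol: a gap of 0.2 kcal/mol to the computed -61.3 kcal/mol, inside the class's margin of 0.8 kcal/mol; the two estimates are equally close.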